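`C([CH:1]=[CH2:4])Oc1c(Br)cc(C2/C(=C/c3cc(Br)c(cc3)O)OC(C=2)=O)c[c:9]1`

C4-C9 and C4-C1 are the two bonds to settle in the reaction `C([CH:1]=[CH2:4])Oc1c(Br)cc(C2/C(=C/c3cc(Br)c(cc3)O)OC(C=2)=O)c[c:9]1>>C1[CH:1][CH2:4][c:9]2cc(C3=CC(O/C3=C\c3cc(Br)c(O)cc3)=O)cc(Br)c2O1`.

C4-C9 is the new bond. It joins the terminal methylene carbon C4 to the ring carbon C9, which carries the unpaired electron in the reactant. C4-C1 falls to a single bond, and the unpaired electron stands on C1 in the product. No bond breaks in the drawing.

The reaction is a six-membered ring closure by an aryl radical on an allyl group.

What sits beside the reacting atoms? C1 is tied through a methylene group to an ether oxygen, and that oxygen stands on the ring carbon next to C9. The ring carbon on its other side bears bromine. The same aryl ring carries the unsaturated lactone.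

How close are C4 and C9 in the transition state? The saddle point shows C4-C9 at 2.31 Å at the saddle, and the product has C4-C9 of length 1.51 Å at the product end of the path.

How much does the carbon-carbon double bond stretch in these pictures? The computation returns C4-C1 at 1.32 Å at the reactant end of the path, C4-C1 measuring 1.34 Å at the transition state and C4-C1 measuring 1.49 Å at the product end.

How high is the barrier to this closure? For the energies, the measure is gas-phase electronic energy, from the starting minimum. The origin of both energies and geometries is a neural network potential, OrbMol v2. The climb comes out as a barrier of 7.8 kcal/mol. One starting conformer lies behind the barrier.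

How does the product compare with the reactant? This step has a reaction energy of -37.3 kcal/mol, between the path's two minima. The potential mimics ωB97M-V with def2-TZVPD.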